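The bonds to be made run between the two ends of the diene `FC(F)(F)/[CH:7]=[CH:8]/[CH:9]=[CH2:3]`, C3 and C7, and the two atoms of the carbonyl group of `CC(=O)OC[CH:2]=[O:4]`, C2 and O4. Each of these four atoms takes one new bond. C2-O4 drops to a single bond. In the diene, C3-C9 and C8-C7 drop to single bonds and C9-C8 rises to a double bond. The product ring holds C2, C3, C9, C8, C7 and O4: six atoms.

Which atom goes to which? There are two pairings. C3 can bond to C2 and C7 to O4, as in `FC(F)(F)/[CH:7]=[CH:8]/[CH:9]=[CH2:3].CC(=O)OC[CH:2]=[O:4]>>CC(=O)OC[C@@H:2]1[CH2:3][CH:9]=[CH:8][C@@H:7](C(F)(F)F)[O:4]1`, and this pairing goes by the name meta. C7 can bond to C2 and C3 to O4, as in `FC(F)(F)/[CH:7]=[CH:8]/[CH:9]=[CH2:3].CC(=O)OC[CH:2]=[O:4]>>CC(=O)OC[C@@H:2]1[C@H:7](C(F)(F)F)[CH:8]=[CH:9][CH2:3][O:4]1`, and this pairing goes by the name ortho. C7 carries the trifluoromethyl group and C2 the acetoxymethyl group. In the ortho products these two carbons are bonded to each other, and in the meta products O4 stands between them. Each pairing comes as an exo and an endo path, and the drawn products of such a couple differ in the configuration at C7. That makes four paths, and at each transition state the reacting atoms form a ring of six atoms. How far have the new bonds come at each transition state? How high is each barrier, and which path has the smallest one?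

Start with the exo meta path, where the methylene end C3 meets C2. Bond orders are Wiberg bond orders in the IAO basis, at B3LYP-D3(BJ)/def2-SVP. The optimised structure has 2.04 Å for C3-C2 and 2.02 Å for C7-O4 at the transition state of the exo meta path. As for progress, C3-C2 stands at 49% of its change in bond order, and C7-O4 stands at 37% of its change in bond order.

The endo ortho path uses the other pairing, with C7-C2 and C3-O4 as its new bonds. Its saddle point shows 2.10 Å for C7-C2 and 1.96 Å for C3-O4 at the transition state of the endo ortho path. Here C7-C2 stands at 44% of its change in bond order, and C3-O4 stands at 42% of its change in bond order.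

The exo ortho path forms the same two bonds and gives the other configuration at C7. The computed structure has 2.11 Å for C7-C2 and 1.98 Å for C3-O4 at the transition state of the exo ortho path. Along the path, C7-C2 stands at 45% of its change in bond order, and C3-O4 stands at 40% of its change in bond order.

The endo meta path returns to C3-C2 and C7-O4. Its saddle point shows 2.04 Å for C3-C2 and 2.03 Å for C7-O4 at the transition state of the endo meta path. In this case C3-C2 stands at 47% of its change in bond order, and C7-O4 stands at 36% of its change in bond order.

Where on the path do these four saddle points stand? The transition state is central in all four paths.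

How high are the barriers? Unless the sentence names something else, read every energy as electronic energy at ωB97M-V/def2-TZVP on geometries from B3LYP-D3(BJ)/def2-SVP in the gas phase and every barrier as measured from the separated molecules. Set side by side, in rising order of the barrier in electronic energy above the separated molecules at ωB97M-V/def2-TZVP//B3LYP-D3(BJ)/def2-SVP in the gas phase: the endo ortho path, 23.1 kcal/mol; the exo ortho path, 24.9 kcal/mol, and the endo meta path, 25.1 kcal/mol, and the exo meta path, 25.6 kcal/mol, about the same.

Now put the two ortho paths beside each other: the endo ortho path is favoured over the exo ortho path, of the paths computed. In numbers, the barrier in electronic energy above the separated molecules at ωB97M-V/def2-TZVP//B3LYP-D3(BJ)/def2-SVP in the gas phase of the endo ortho path lies 1.8 kcal/mol below that of the exo ortho path.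

How do the meta paths stand against the endo ortho path? The barrier in electronic energy above the separated molecules at ωB97M-V/def2-TZVP//B3LYP-D3(BJ)/def2-SVP in the gas phase of the endo meta path lies 2.0 kcal/mol above that of the endo ortho path. For the exo member of the meta pair, the barrier in electronic energy above the separated molecules at ωB97M-V/def2-TZVP//B3LYP-D3(BJ)/def2-SVP in the gas phase of the exo meta path lies 2.5 kcal/mol above that of the endo ortho path. Across the four paths there is a range of 2.5 kcal/mol between the lowest and the highest value of the barrier in electronic energy above the separated molecules at ωB97M-V/def2-TZVP//B3LYP-D3(BJ)/def2-SVP in the gas phase in the series.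

What of the four ring products? One path shows a reaction energy on the exo meta path of -29.0 kcal/mol in electronic energy between the separate, relaxed molecules of the two sides at ωB97M-V/def2-TZVP//B3LYP-D3(BJ)/def2-SVP in the gas phase. Next comes a reaction energy on the endo ortho path of -27.7 kcal/mol in electronic energy between the separate, relaxed molecules of the two sides at ωB97M-V/def2-TZVP//B3LYP-D3(BJ)/def2-SVP in the gas phase. Then there is a reaction energy on the exo ortho path of -28.5 kcal/mol in electronic energy between the separate, relaxed molecules of the two sides at ωB97M-V/def2-TZVP//B3LYP-D3(BJ)/def2-SVP in the gas phase. The fourth is a reaction energy on the endo meta path of -28.8 kcal/mol in electronic energy between the separate, relaxed molecules of the two sides at ωB97M-V/def2-TZVP//B3LYP-D3(BJ)/def2-SVP in the gas phase.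

A second set of barriers comes from the method that gave the geometries. The first of these is a 17.8 kcal/mol barrier in electronic energy above the separated molecules at B3LYP-D3(BJ)/def2-SVP in the gas phase on the exo meta path. Beside it stands a 15.8 kcal/mol barrier in electronic energy above the separated molecules at B3LYP-D3(BJ)/def2-SVP in the gas phase on the endo ortho path. Then comes a 16.8 kcal/mol barrier in electronic energy above the separated molecules at B3LYP-D3(BJ)/def2-SVP in the gas phase on the exo ortho path. The fourth is an 18.8 kcal/mol barrier in electronic energy above the separated molecules at B3LYP-D3(BJ)/def2-SVP in the gas phase on the endo meta path.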